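The nitrile oxide `CC(C)[C:4]#[N+:1][O-:5]` and the alkene `C/[CH:2]=[CH:7]/C(F)(F)F` can join in two ways. In the nitrile oxide, the isopropyl group stands on C4, C4 is triply bonded to N1, and O5 is bonded to N1. N1 carries the formal positive charge and O5 the formal negative charge. The alkene has a methyl group on C2 and a trifluoromethyl group on C7, trans across the C2-C7 double bond, and each of these two carbons bears one hydrogen. The fork lies in one choice: which alkene carbon meets O5.

Path 1 joins C4 to C2 and O5 to C7: `CC(C)[C:4]#[N+:1][O-:5].C/[CH:2]=[CH:7]/C(F)(F)F>>CC(C)[C:4]1=[N:1][O:5][C@@H:7](C(F)(F)F)[C@@H:2]1C`. Its product is `CC(C)[C:4]1=[N:1][O:5][C@@H:7](C(F)(F)F)[C@@H:2]1C`, with the methyl group on the ring carbon bonded to C4 and the trifluoromethyl group on the ring carbon bonded to O5. Path 2 joins C4 to C7 and O5 to C2: `CC(C)[C:4]#[N+:1][O-:5].C/[CH:2]=[CH:7]/C(F)(F)F>>CC(C)[C:4]1=[N:1][O:5][C@H:2](C)[C@H:7]1C(F)(F)F`. Its product is `CC(C)[C:4]1=[N:1][O:5][C@H:2](C)[C@H:7]1C(F)(F)F`, where these two groups have changed places. On each path two bonds form, C2-C7 drops to a single bond, C4-N1 drops to a double bond, and a five-membered ring closes. Around the ring, path 1 reads C4, N1, O5, C7, C2, and path 2 reads C4, N1, O5, C2, C7. N1 stays bonded to both C4 and O5, and the isopropyl group stays on C4.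

Three questions stand open. How far have the new bonds come at each transition state? How high is each barrier? In what do the two transition states differ?

On either path the reacting atoms form a ring of five atoms at the transition state. The bond orders are of Wiberg's kind, in the IAO basis, at B3LYP-D3(BJ)/def2-SVP. Along path 1, C4-C2 has covered 33% of the way to its product bond order at the transition state of path 1, and O5-C7 has covered 24% of the way to its product bond order. Path 2 brings the other pairing to its saddle point, where C4-C7 has covered 29% of the way to its product bond order at the transition state of path 2, and O5-C2 has covered 27% of the way to its product bond order.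

The heights of the two saddle points come next. What follows is electronic energy at ωB97M-V/def2-TZVP on geometries from B3LYP-D3(BJ)/def2-SVP in the gas phase wherever nothing else is named, with each barrier counted from the separated molecules. Set side by side in the calculation, from path 2 to path 1 the barrier in electronic energy above the separated molecules at ωB97M-V/def2-TZVP//B3LYP-D3(BJ)/def2-SVP in the gas phase goes up by 2.9 kcal/mol, from 11.4 kcal/mol to 14.3 kcal/mol. Path 2 is favoured over path 1, of the paths computed.

In what do the two saddle points differ? The overall progress of the new bonds comes under that question: the mean share of their change in bond order that the two forming bonds have made at the transition state of path 2, 28%, and that at the transition state of path 1, 28%, are about the same. Where do the two structures stand on the way from reactants to product? The transition state is early in both paths. How evenly do the two new bonds progress at each saddle point? The synchronicity at the transition state of path 1, 0.84, is smaller than that at the transition state of path 2, 0.96.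

The two products differ in where the methyl and trifluoromethyl groups stand on the ring. How do the two reactions compare from one side to the other? The reaction energy in electronic energy between the separate, relaxed molecules of the two sides at ωB97M-V/def2-TZVP//B3LYP-D3(BJ)/def2-SVP in the gas phase on path 2, -49.9 kcal/mol, is lower than that on path 1, -48.2 kcal/mol. One last comparison returns to the barriers: the barrier in electronic energy above the separated molecules at B3LYP-D3(BJ)/def2-SVP in the gas phase on path 1, 9.4 kcal/mol, is higher than that on path 2, 6.1 kcal/mol.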